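`NC(=O)/[C:8](=[CH:9]\CCCC[CH:2]=[CH2:1])[CH:4]=[CH2:3]`

A primary amide group sits on C8, the carbon that links the double bond to C9 with the vinyl unit of C4 and C3. C9 carries a chain of four methylene groups. That chain ends at C2, the inner carbon of a terminal alkene whose outer carbon is C1. The reaction as drawn is `NC(=O)/[C:8](=[CH:9]\CCCC[CH:2]=[CH2:1])[CH:4]=[CH2:3]>>NC(=O)[C:8]1=[CH:4][CH2:3][CH2:1][C@H:2]2CCCC[C@H:9]21`. As drawn, from left to right, this step is an intramolecular Diels-Alder reaction. Two bonds form, C9-C2 and C3-C1, and C8-C4 rises to a double bond, while C1-C2, C3-C4 and C8-C9 drop to single bonds. The product holds two fused six-membered rings, and the ring fusion at the saddle point is cis.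

The forecaster reasoned that the unactivated alkene gave no strong electronic push and that the amide on C8 did not help. The diene would have to reach its s-cis conformation, and the tether would have to coil to bring C2 to C9. The forecaster judged the tether comfortable for closing a six-membered ring. A barrier somewhat above that of the parent reaction of a diene with ethylene was expected. The forecaster expected a strongly exothermic step because two pi bonds would become two sigma bonds. It thought that the cis fusion would cost some energy and that the amide would stay conjugated with the remaining double bond.

Energies are given in electronic energy at ωB97M-V/def2-TZVP//B3LYP-D3(BJ)/def2-SVP in the gas phase and a barrier is counted from the reactant at its lowest located minimum, unless something else is named. The calculation gives a barrier of 26.7 kcal/mol above the reactant at its lowest located minimum, in electronic energy at ωB97M-V/def2-TZVP//B3LYP-D3(BJ)/def2-SVP in the gas phase. The blind forecast of 27.0 kcal/mol for the barrier in electronic energy above the reactant at its lowest located minimum at ωB97M-V/def2-TZVP//B3LYP-D3(BJ)/def2-SVP in the gas phase was 0.3 kcal/mol too high, which counts as a hit.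

Zero-point energy is the vibrational energy that a molecule keeps even in its lowest quantum state. With this term the climb stands at a barrier of 27.6 kcal/mol above the reactant at its lowest located minimum, in electronic energy with zero-point energy at ωB97M-V/def2-TZVP//B3LYP-D3(BJ)/def2-SVP in the gas phase. The enthalpy scale shows a barrier of 26.2 kcal/mol above the reactant at its lowest located minimum, in enthalpy at ωB97M-V/def2-TZVP//B3LYP-D3(BJ)/def2-SVP in the gas phase. Free energy comes next, with a barrier of 30.0 kcal/mol above the reactant at its lowest located minimum, in free energy (harmonic, 1 atm) at ωB97M-V/def2-TZVP//B3LYP-D3(BJ)/def2-SVP in the gas phase. Treating the low modes differently gives a barrier of 29.3 kcal/mol above the reactant at its lowest located minimum, in free energy (low modes after Grimme, 1 atm) at ωB97M-V/def2-TZVP//B3LYP-D3(BJ)/def2-SVP in the gas phase. With the other standard state, the harmonic treatment gives a barrier of 30.0 kcal/mol above the reactant at its lowest located minimum, in free energy (harmonic, 1 M) at ωB97M-V/def2-TZVP//B3LYP-D3(BJ)/def2-SVP in the gas phase. The low-mode treatment then gives a barrier of 29.3 kcal/mol above the reactant at its lowest located minimum, in free energy (low modes after Grimme, 1 M) at ωB97M-V/def2-TZVP//B3LYP-D3(BJ)/def2-SVP in the gas phase.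

Across levels of theory, keeping the structures of the saddle point and of the minima on both sides as B3LYP-D3(BJ)/def2-SVP gave them, the barrier in electronic energy above the reactant at its lowest located minimum in the gas phase is 21.6 kcal/mol at B3LYP-D3(BJ)/def2-SVP, 24.2 kcal/mol at B3LYP-D3(BJ)/def2-TZVP, 21.1 kcal/mol at PBE0-D3(BJ)/def2-TZVP, 25.4 kcal/mol at ωB97X-D/def2-SVP and 26.7 kcal/mol at ωB97M-V/def2-TZVP. With B3LYP-D3(BJ)/def2-SVP as the reference, B3LYP-D3(BJ)/def2-TZVP//B3LYP-D3(BJ)/def2-SVP gives a barrier, counted from the reactant at its lowest located minimum, that is 2.6 kcal/mol higher, in electronic energy in the gas phase. With B3LYP-D3(BJ)/def2-SVP as the reference, PBE0-D3(BJ)/def2-TZVP//B3LYP-D3(BJ)/def2-SVP moves the barrier, counted from the reactant at its lowest located minimum, by no more than 0.5 kcal/mol, in electronic energy in the gas phase: the two values count as about the same. With B3LYP-D3(BJ)/def2-SVP as the reference, ωB97X-D/def2-SVP//B3LYP-D3(BJ)/def2-SVP gives a barrier, counted from the reactant at its lowest located minimum, that is 3.8 kcal/mol higher, in electronic energy in the gas phase.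

Continuum media come last: going from the gas phase to a conductor-like polarizable continuum model of acetonitrile at B3LYP-D3(BJ)/def2-SVP, in electronic energy, moves the barrier, counted from the reactant at its lowest located minimum, by 0.9 kcal/mol: the two values count as about the same. Going from the gas phase to the SMD (solvation model based on density) continuum model of acetonitrile at B3LYP-D3(BJ)/def2-SVP, in electronic energy, moves the barrier, counted from the reactant at its lowest located minimum, by 0.8 kcal/mol: the two values count as about the same. Going from the gas phase to a conductor-like polarizable continuum model of toluene at B3LYP-D3(BJ)/def2-SVP, in electronic energy, moves the barrier, counted from the reactant at its lowest located minimum, by 0.5 kcal/mol: the two values count as about the same. Going from the gas phase to the SMD (solvation model based on density) continuum model of toluene at B3LYP-D3(BJ)/def2-SVP, in electronic energy, moves the barrier, counted from the reactant at its lowest located minimum, by 0.4 kcal/mol: the two values count as about the same.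

The step has a reaction energy of -33.6 kcal/mol between the minima at the two ends of the path, in electronic energy at B3LYP-D3(BJ)/def2-SVP in the gas phase. It has a reaction energy of -36.0 kcal/mol between the minima at the two ends of the path, in electronic energy at ωB97M-V/def2-TZVP//B3LYP-D3(BJ)/def2-SVP in the gas phase. It also has a reaction energy of -45.7 kcal/mol between the reactant and the product, each at its lowest located minimum, in electronic energy at ωB97M-V/def2-TZVP//B3LYP-D3(BJ)/def2-SVP in the gas phase. The blind forecast of -36.0 kcal/mol for the reaction energy in electronic energy between the reactant and the product, each at its lowest located minimum at ωB97M-V/def2-TZVP//B3LYP-D3(BJ)/def2-SVP in the gas phase was 9.7 kcal/mol too high.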